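What can be read off the drawings before any number is asked for? The first molecule, `COc1ccc([CH:3]=[N+:2]=[N-:4])cc1`, carries a chain of three reacting atoms: carbon C3, the central nitrogen N2 with a formal positive charge, and the terminal nitrogen N4 with a formal negative charge. C3 bears one hydrogen and a benzene ring, and that ring has a methoxy group opposite the point of attachment. The second molecule, `FC(F)(F)[C:1]#[CH:5]`, is an alkyne. Its carbon C1 bears the trifluoromethyl group, and its carbon C5 bears only a hydrogen.

Which bonds must be made? The two ends of the chain, C3 and N4, each have to find one alkyne carbon, and there are two ways to pair them. On the substituted carbon at nitrogen path, C3-C5 forms and N4-C1 forms, giving `COc1ccc([C@H:3]2[CH:5]=[C:1](C(F)(F)F)[N:4]=[N:2]2)cc1`. On the substituted carbon at carbon path, C3-C1 forms and N4-C5 forms, giving `COc1ccc([C@H]2N=NC=C2C(F)(F)F)cc1`. Either product holds a ring of five atoms, and the two differ in the ring atom that carries the trifluoromethyl group.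

What would one say with the structures alone? The forecaster reasoned that C3 should be the nucleophilic end of the chain, pushed further by the methoxyphenyl group. It reasoned that the trifluoromethyl group would make C5 the better acceptor site of the alkyne. The forecaster thought that joining C3 to C1 would also put the aryl group and the trifluoromethyl group on neighbouring ring atoms, where they should get in each other's way. The forecaster expected that the substituted carbon at nitrogen path would have the lower barrier.

Before any energy can be quoted, its convention has to be known: the level is ωB97M-V/def2-TZVP//B3LYP-D3(BJ)/def2-SVP in the gas phase and the energies are given in electronic energy, unless something else is named; a barrier is counted from the separated molecules. On the question of the two barriers, the blind forecast that the substituted carbon at nitrogen path would have the lower barrier does not hold: the barrier in electronic energy above the separated molecules at ωB97M-V/def2-TZVP//B3LYP-D3(BJ)/def2-SVP in the gas phase on the substituted carbon at nitrogen path, 10.1 kcal/mol, and that on the substituted carbon at carbon path, 9.2 kcal/mol, are about the same. How wide is the gap between them? In the calculation, the barrier in electronic energy above the separated molecules at ωB97M-V/def2-TZVP//B3LYP-D3(BJ)/def2-SVP in the gas phase of the substituted carbon at carbon path and that of the substituted carbon at nitrogen path lie 0.9 kcal/mol apart, which counts as about the same. As to a choice between them, the substituted carbon at carbon path and the substituted carbon at nitrogen path lie too close to name a winner.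

What do the saddle points look like? In both, the reacting atoms form a ring of five atoms. The optimised structure has C3-C5 at 2.24 Å and N4-C1 at 2.33 Å at the transition state of the substituted carbon at nitrogen path. Its rival shows C3-C1 at 2.28 Å and N4-C5 at 2.30 Å at the transition state of the substituted carbon at carbon path.

Distances alone do not tell how far a bond has come, and a measure is needed: bond orders are Wiberg bond orders in the IAO basis, at B3LYP-D3(BJ)/def2-SVP. By that measure, the mean share of their change in bond order that the two forming bonds have made at the transition state of the substituted carbon at nitrogen path, 25%, and that at the transition state of the substituted carbon at carbon path, 25%, are about the same. Where on the way from reactants to product does this place the saddle points? The transition state is early in both paths.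

Do the two new bonds of each path keep pace with one another? For the substituted carbon at carbon path, C3-C1 and N4-C5 are about equally far along at the transition state of the substituted carbon at carbon path. Set side by side, the synchronicity at the transition state of the substituted carbon at nitrogen path, 0.84, is smaller than that at the transition state of the substituted carbon at carbon path, 0.94.

Does the product side tell the paths apart? Computed for both, the reaction energy in electronic energy between the separate, relaxed molecules of the two sides at ωB97M-V/def2-TZVP//B3LYP-D3(BJ)/def2-SVP in the gas phase on the substituted carbon at nitrogen path, -58.4 kcal/mol, and that on the substituted carbon at carbon path, -59.1 kcal/mol, are about the same.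

One more thing has to be known: what the barriers are at the level of the geometries themselves. There, the barrier in electronic energy above the separated molecules at B3LYP-D3(BJ)/def2-SVP in the gas phase on the substituted carbon at carbon path, 5.4 kcal/mol, is lower than that on the substituted carbon at nitrogen path, 7.3 kcal/mol.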